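The frontier orbitals open this inquiry, and they belong to two molecules: partner A is `[CH2:9]=[O+:3][O-:7]`, which bears O3, O7 and C9, and partner B is `[OH:4]CCCCc1c(F)c(F)c(F)c(F)c1F`, which bears H4 and O4. The calculation places the HOMO of partner A at -6.7 eV at B3LYP-D3(BJ)/def2-SVP and the LUMO of partner A at -2.6 eV at B3LYP-D3(BJ)/def2-SVP. For partner B it gives the HOMO of partner B at -7.2 eV at B3LYP-D3(BJ)/def2-SVP and the LUMO of partner B at -1.0 eV at B3LYP-D3(BJ)/def2-SVP. Across the pair, which occupied orbital lies nearer to the empty orbital of the other molecule? The gap from the HOMO of partner A to the LUMO of partner B at B3LYP-D3(BJ)/def2-SVP, 5.7 eV, is larger than the gap from the HOMO of partner B to the LUMO of partner A at B3LYP-D3(BJ)/def2-SVP, 4.6 eV.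

Orbital energies say nothing yet about which atoms end up joined, and for that the drawing is needed. The step as drawn is `[CH2:9]=[O+:3][O-:7].Fc1c(F)c(F)c(CCCC[OH:4])c(F)c1F>>Fc1c(F)c(F)c(CCCC[O:4][CH2:9][O:3][OH:7])c(F)c1F`. As drawn, from left to right, this step is an addition of the O-H bond of a single water or alcohol molecule across a carbonyl oxide, computed in the gas phase.

What can be read off the structures? In partner A, C9 bears two hydrogens and is doubly bonded to O3, which carries the formal plus charge, and O7 carries the formal minus charge. In partner B, O4 stands at one end of a chain of four carbons, and the other end of that chain carries a benzene ring with five fluorine atoms. Which bonds have to change? C9-O4 forms, O7-H4 forms and O4-H4 breaks, and C9-O3 drops to a single bond. Two questions stay open. How far has each bond travelled at the saddle point? And does H4 leave O4 and arrive at O7 as one motion?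

The optimised saddle point has lengths of 2.04 Å for C9-O4 and 1.62 Å for O7-H4 and 1.03 Å for O4-H4 at the transition state. Those distances mean little without a scale. The breaking bond starts from an O4-H4 distance of 0.98 Å at the reactant end of the path, and the new bonds finish at a C9-O4 distance of 1.40 Å at the product end of the path and an O7-H4 distance of 0.97 Å.

A measure of progress needs bond orders, and here the bond orders are of Wiberg's kind, in the IAO basis and the charges are IAO charges, at B3LYP-D3(BJ)/def2-SVP. The saddle point carries a bond order of 0.31 for C9-O4 at the transition state, a bond order of 0.19 for O7-H4 and a bond order of 0.68 for O4-H4. What do these amount to as progress? C9-O4 stands at 30% of its change in bond order, and O7-H4 stands at 11% of its change in bond order. For the third bond, O4-H4 stands at 11% of its change in bond order. C9-O4 is further along than O7-H4 at the transition state, and C9-O4 is further along than O4-H4 at the transition state. The question on H4 has its answer: along the path O7-H4 and O4-H4 change together. Where, then, does the saddle point lie? On average the three forming and breaking bonds stand at 18% of their change in bond order at the transition state, and the transition state is early. Along the path the bonds change in one stage.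

Do the charges on the two oxygens shift on the way there? The oxygen of partner B carries -0.57 e on O4 at the reactant end of the path and then -0.46 e on O4 at the transition state. On partner A, the terminal oxygen has -0.43 e on O7 at the reactant end of the path and then -0.50 e on O7 at the transition state.

Only the energies remain: what does the crossing cost, and where does the step end? For these, the level is ωB97M-V/def2-TZVP//B3LYP-D3(BJ)/def2-SVP in the gas phase, the energies are given in free energy (low modes after Grimme, 1 M) and a barrier is counted from the complex of the two partners, unless something else is named. The crossing costs a 6.8 kcal/mol barrier at ωB97M-V/def2-TZVP//B3LYP-D3(BJ)/def2-SVP in the gas phase, in free energy (low modes after Grimme, 1 M), above the complex of the two partners. The step closes with a reaction energy of -35.6 kcal/mol at ωB97M-V/def2-TZVP//B3LYP-D3(BJ)/def2-SVP in the gas phase, in free energy (low modes after Grimme, 1 M), between the minima at the two ends of the path.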